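`C[C@@H:1](c1ccc([N+](=O)[O-])cc1)[CH2:8][O:2][CH:7]=[O:5]>>C[C:1](c1ccc([N+](=O)[O-])cc1)=[CH2:8].[O:2]=[CH:7][OH:5]`

`C[C@H:1](C(F)(F)F)[CH2:8][O:2][CH:7]=[O:5]>>C[C:1](C(F)(F)F)=[CH2:8].[O:2]=[CH:7][OH:5]`

One class holds both reactions shown: taken from left to right as drawn, either one is an ester pyrolysis (syn elimination of an acid from a carboxylic or carbonic ester).

The 4-nitrophenyl member and the trifluoromethyl member share the same ester end and the same small molecule on the right. On the left-hand side of each stands one molecule, a formate ester: the formyl carbon C7 carries the carbonyl oxygen O5 and the ester oxygen O2, and O2 is joined to the methylene carbon C8. C8 is bonded to C1, which carries the hydrogen H1. On the right-hand side of each stand two molecules: formic acid, holding C7, O2, O5 and H1, and an alkene, with C1 and C8 as its doubly bonded carbons.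

The bond changes are alike in both members. H1-C1 breaks and H1-O5 forms, which places H1 on the oxygen that was the carbonyl oxygen. C8-O2 breaks. C1-C8 rises to a double bond, O2-C7 rises to a double bond, and C7-O5 drops to a single bond.

The one group that is changed sits on C1. The 4-nitrophenyl member has a 4-nitrophenyl ring there, bonded through a ring carbon; the trifluoromethyl member has a trifluoromethyl group, bonded through its carbon. On the left-hand side this group stands directly on C1, an atom whose bonds change, beside H1. On the right-hand side it stands on C1 again, now an alkene carbon.

Either member's reaction energy is a difference between the separate, relaxed molecules of the two sides: right-hand side less left-hand side; reaction energies are ranked with their signs, the more negative being the lower, and not ranked at 1.0 kcal/mol or less apart; only the kind of energy changes; level and medium stay B3LYP-D3(BJ)/def2-SVP and the gas phase; the structures of reactants and products were optimised once, at B3LYP-D3(BJ)/def2-SVP, and their harmonic frequencies come from that level too; each free energy is that of ideal gases at 1 atm and 298.15 K; both reactions split one molecule into two; the entropy gained with the new free motion enters only the free energy, with a minus sign. Taken in electronic energy, the reaction energy is 16.4 kcal/mol in the 4-nitrophenyl member's case and 19.9 kcal/mol in the trifluoromethyl member's: a difference of 3.5 kcal/mol, and the 4-nitrophenyl member lies lower. The 4-nitrophenyl member has a reaction energy of 2.0 kcal/mol in free energy, the trifluoromethyl member one of 4.6 kcal/mol: the 4-nitrophenyl member is lower in reaction energy by 2.6 kcal/mol. Subtracting the 4-nitrophenyl member's reaction energy from the trifluoromethyl member's gives the energy of a formal exchange: the trifluoromethyl member's reaction forwards, the 4-nitrophenyl member's backwards. The 4-nitrophenyl member's reaction energy shifts by -14.4 kcal/mol between electronic energy and free energy; the trifluoromethyl member's shifts by -15.3 kcal/mol; with its sign, the difference is +3.5 kcal/mol before and +2.6 kcal/mol after the change, 0.9 kcal/mol apart. In this class, where 204 pairs of 220 reactions are counted, a reaction energy shifts by 14.7 kcal/mol in the median, a difference by 0.6 kcal/mol (sizes only); eight in ten differences change by 1.1 kcal/mol at most; a lower member is named in electronic energy in 128 pairs; in free energy that member stays lower in 111, gives way in none, and the call is too close in 17; the pairs counted for the class include this pair. For one more pair from the class, no correction is applied: the difference in electronic energy is taken over in free energy, and eight times out of ten that misses by 1.1 kcal/mol or less; the ranking is kept in 111 of 128 ranked pairs; for a single reaction energy the median shift is 14.7 kcal/mol: at least twice a difference's 0.6 kcal/mol; what is measured is the change of the kind of energy, not the error of the harmonic treatment. In this pair the difference changes by 0.9 kcal/mol, within the rule's 1.1 kcal/mol; the 4-nitrophenyl member stays the lower member, in electronic energy and in free energy.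

How often such an estimate holds was counted on some computed cases of the class; for further cases it may hold less often.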